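`[NH:6]([c:3]1c(Cl)nc(Cl)cc1)[C:4](=[O:2])[CH2:5]NC(c1ccc(cc1)F)=O`

The part that moves is the bond C4-N6, between the carbonyl carbon C4 and the nitrogen N6, which carries H6 and the dichloropyridine ring through C3.

`[NH:6]([c:3]1c(Cl)nc(Cl)cc1)[C:4](=[O:2])[CH2:5]NC(c1ccc(cc1)F)=O`

The step is a rotation around the carbon-nitrogen bond of an N-aryl amide. C4 also holds O2 and the methylene carbon C5, whose neighbouring nitrogen bears a fluorobenzoyl group. The source of both energies and geometries is OrbMol v2 (a neural network potential).

The forecaster worked blind, with a note on the starting form, the drawing and the kind of step, and no number. It read the form the molecule leaves as the unusual cis-type amide and the form the molecule reaches as the normal arrangement, and it therefore ran the motion downhill. In the form reached it pictured the ring lying almost flat against the amide plane, a ring hydrogen touching O2, and H6 sitting near the ortho chlorine and reaching the benzoyl oxygen in a hydrogen-bonded ring, a bonus available in the gas phase, whereas in the form left the ring crowded C5 and had to twist, losing conjugation. Because aryl amides pay less for the cis shape than alkyl amides do, the forecaster kept the expected gain moderate. The barrier, it reasoned, required breaking the overlap between the nitrogen lone pair and the carbonyl, an overlap already weakened by the electron-poor ring pulling on the same lone pair, and the twisted transition state let that lone pair turn toward the ring. With nothing around the molecule to stabilise the polar planar form, it assumed a substantial barrier from the normal form and subtracted the gain for starting from the higher cis form. At the saddle point it had C4-N6 losing its partial double bond and the nitrogen pyramidalising, with the axis stretching toward a single-bond length.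

Values are gas-phase electronic energy, counted from the starting form. The computation yields an 11.4 kcal/mol barrier. The barrier is that of a single starting conformer. The same profile carries 13.6 kcal/mol for the reverse step. The second minimum sits 2.2 kcal/mol below the first. For the barrier the guess came to 13.5 kcal/mol, 2.1 kcal/mol too high. The guess for end minus start, -5.0 kcal/mol, ended up 2.8 kcal/mol too low.

The geometry along the path can now be followed atom by atom. The side of O2 is held by H6 in the form it leaves and by C3 in the form it reaches. The dihedral angle O2-C4-N6-H6 passes from about 10° through 70° at the saddle to about 180°. In the form it leaves the torsion angle O2-C4-N6-C3 is about -170°, at the transition state -61°, in the form it reaches about 0°. At the transition state H6 and C3 straddle the carbonyl plane and lean toward O2. C4-N6 passes from 1.37 Å in the form it leaves to 1.44 Å at the transition state and to 1.37 Å in the form it reaches. The guess for the axis at the transition state, 1.43 Å, was 0.01 Å too short. The total of the bond angles around N6 moves from 360° through about 340° at the transition state to 360°. C4-O2 stands at 1.20 Å in the transition structure, against 1.21 Å in the form it leaves and 1.21 Å in the form it reaches. In the form it leaves C4-C5 is 1.53 Å, at the transition state 1.52 Å, in the form it reaches 1.53 Å. OrbMol v2 imitates ωB97M-V in def2-TZVPD. A turn about N6-C3 comes with the motion. Only one of the two paths over the top was followed.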